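For the step `C[N:6]1[C:10](=[O:9])[C:1](=[O:2])[CH:8]=[C:3]1c1cccc(Cl)c1>>C/[N:6]=[C:3](\c1cccc(Cl)c1)[CH:8]=[C:1]=[O:2].[C-:10]#[O+:9]`, where does the transition state lie, how high is the barrier, and how do N6-C10 and C10-C1 change along the path?

The reactant has a five-membered ring. Its atoms are N6, C10, C1, C8 and C3. N6 carries a methyl group and C3 carries the chlorophenyl group. C8 bears the one ring hydrogen and is joined to C3 by a double bond and to C1 by a single bond. C10 and C1 are neighbouring carbonyl carbons, with O9 on C10 and O2 on C1. C10 sits between N6 and C1, and N6 is also bonded to C3, so the ring closes through the nitrogen. As drawn, from left to right, this step is a loss of carbon monoxide from a pyrrole-2,3-dione to an imidoylketene. Two bonds break, N6-C10 and C10-C1, and C10 leaves with O9 as carbon monoxide. N6-C3 rises to a double bond, C1-C8 rises to a double bond, C10-O9 rises to a triple bond and C8-C3 drops to a single bond.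

The forecaster reasoned that the bond between the two carbonyl carbons would be weak. It thought that nitrogen lone-pair donation into the C10-O9 carbonyl would make the amide bond N6-C10 sturdier. The forecaster concluded that C10-C1 would change before N6-C10. The forecaster pictured a path in two stages through a single barrier. The transition state should be central. The forecaster judged that the imine and ketene would gain only moderate stabilisation from the aryl and methyl groups, and it inferred its barrier from that.

Unless something else is named, an energy here is an electronic energy at B3LYP-D3(BJ)/def2-SVP in the gas phase, and a barrier is counted from the minimum at the reactant end of the path. The charges are IAO charges and the bond orders are of Wiberg's kind, in the IAO basis.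

The bonds to watch on the climb are N6-C10 and C10-C1: at 51% of the stretch of the path in which the bonds change the electronic energy at B3LYP-D3(BJ)/def2-SVP in the gas phase is 44.8 kcal/mol above the minimum at the reactant end of the path, with N6-C10 at 2.02 Å (bond order 0.38), C10-C1 at 2.21 Å (0.30).

Where does the transition state lie? The transition state lies at 56% of the stretch of the path in which the bonds change. The blind forecast that the transition state would be central does not hold: the two breaking bonds have made 73% of their change in bond order at the transition state, on average: by that measure (under 40% early, over 60% late) it is late; where it lies on the way, in per cent of the stretch, is another measure.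

Do N6-C10 and C10-C1 change together or one after the other? N6-C10 reaches half of its change at 38% of the stretch of the path in which the bonds change, and C10-C1 reaches half of its change at 40% of that stretch. The blind forecast that C10-C1 would change before N6-C10 along the path stays open: the calculation does not settle it. As for the form of the path, the forecast that the path would run in two stages does not hold: the path has a single stage.

How high is the barrier? The calculation arrives at a barrier of 43.0 kcal/mol in electronic energy above the minimum at the reactant end of the path at ωB97M-V/def2-TZVP//B3LYP-D3(BJ)/def2-SVP in the gas phase. Beside it stands a barrier of 45.0 kcal/mol in electronic energy above the minimum at the reactant end of the path at B3LYP-D3(BJ)/def2-SVP in the gas phase. The blind forecast of 37.0 kcal/mol for the barrier in electronic energy above the minimum at the reactant end of the path at B3LYP-D3(BJ)/def2-SVP in the gas phase lies 8.0 kcal/mol under the calculated value.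

Past the saddle, the bonds to look at are again N6-C10 and C10-C1: at 98% of the stretch of the path in which the bonds change the electronic energy at B3LYP-D3(BJ)/def2-SVP in the gas phase is 41.1 kcal/mol above the minimum at the reactant end of the path, with N6-C10 at 2.50 Å (bond order 0.12), C10-C1 at 2.83 Å (0.03). The point at 98% of that stretch is not the path's end: its energy stands 3.5 kcal/mol above the minimum at the product end of the path. The whole step carries a 37.6 kcal/mol reaction energy in electronic energy between the minima at the two ends of the path at B3LYP-D3(BJ)/def2-SVP in the gas phase. This step's reaction energy is better taken from ωB97M-V/def2-TZVP, which on the same geometries gives +28.5 kcal/mol.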